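`[F:1][C:6][F:5].O=[N+]([O-])c1ccc([C:7]#[C:2]c2ccccc2)cc1>>O=[N+]([O-])c1ccc([C:7]2=[C:2](c3ccccc3)[C:6]2([F:1])[F:5])cc1`

`[F:1][C:6][F:5].Fc1ccc([C:7]#[C:2]c2ccccc2)cc1>>Fc1ccc([C:7]2=[C:2](c3ccccc3)[C:6]2([F:1])[F:5])cc1`

The pair shown is made of two reactions of a single class: from left to right as drawn, an addition of a singlet carbene to an alkyne (a cyclopropene forms) each time.

One group is changed between the two structures: the aryl ring on C7 is a 4-nitrophenyl group in the 4-nitrophenyl member and a 4-fluorophenyl group in the 4-fluorophenyl member. On the left-hand side of each reaction stand two separate molecules. One is difluorocarbene, whose carbon C6 carries the two fluorine atoms F1 and F5 and has no other bond. The other is a diarylalkyne: C7 and C2 are joined by a triple bond, with the varied ring on C7 and a phenyl ring on C2. On the right-hand side of each reaction stands one molecule, a cyclopropene whose three ring atoms are C6, C7 and C2. Two bonds are new there, C6-C7 and C6-C2, and they join the carbene carbon to both alkyne carbons. C7-C2 is drawn as a triple bond on the left-hand side and as a double bond on the right-hand side, and no bond is gone. The varied ring is bonded directly to C7 on both sides, so it sits on an atom whose bonds change. The nitro group or the fluorine atom that tells the members apart stands further off, on the ring carbon opposite the one bonded to C7, on both sides of each reaction.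

The four reaction energies are electronic energies, computed at B3LYP-D3(BJ)/def2-SVP; either member's reaction energy is a difference between the separate, relaxed molecules of the two sides: right-hand side less left-hand side; the same structures, those optimised in the gas phase, are used in both media; reaction energies are ranked with their signs, the more negative being the lower, and not ranked at 1.0 kcal/mol or less apart.

The reaction energies in the gas phase are -56.6 kcal/mol (the 4-nitrophenyl member) and -57.7 kcal/mol (the 4-fluorophenyl member): a difference of 1.1 kcal/mol, and the 4-fluorophenyl member lies lower.

In a conductor-like polarizable continuum model of acetonitrile, -57.3 kcal/mol is computed as the reaction energy of the 4-nitrophenyl member, -58.3 kcal/mol as that of the 4-fluorophenyl member: too close to call, the difference being 1.0 kcal/mol.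

Run the 4-fluorophenyl member's reaction forwards and the 4-nitrophenyl member's backwards, on paper: the energy of that exchange is the 4-fluorophenyl member's reaction energy less the 4-nitrophenyl member's.

On going from the gas phase to the conductor-like model of acetonitrile the reaction energy of the 4-nitrophenyl member shifts by -0.7 kcal/mol, the one of the 4-fluorophenyl member by -0.6 kcal/mol; the difference between the two changes by 0.1 kcal/mol, from -1.1 kcal/mol to -1.0 kcal/mol.

For 177 pairs from 135 reactions of the class, 0.3 kcal/mol is the median size of a difference's change, 0.4 kcal/mol that of a reaction energy's shift; in eight pairs out of ten the change is 0.7 kcal/mol or less; 79 pairs can be ranked in the gas phase, and in the conductor-like model of acetonitrile the ranking is unchanged in 67, reversed in none and lost, as too close, in 12; this pair is part of that count.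

In the case of one more pair from this class, carry the difference in the gas phase over unchanged; eight times out of ten the difference in the conductor-like model of acetonitrile lies within 0.7 kcal/mol of that; the lower member stays the lower in 67 of 79 pairs that can be ranked; single reaction energies are shifted more, but less than twice as much: 0.4 kcal/mol against 0.3 kcal/mol in the median; what is measured is the change of medium, not the error of the continuum model.

Carried over unchanged, this pair's difference would be off by 0.1 kcal/mol, within the 0.7 kcal/mol allowed; the ranking that can be given in the gas phase, with the 4-fluorophenyl member lower, is too close to call in the conductor-like model of acetonitrile.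

How often such an estimate holds was counted on some computed cases of the class; for further cases it may hold less often.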